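`C[Si](C)(C)/[CH:9]=[CH:7]\[CH2:2][O:8][C:5](C(F)(F)F)=[NH:4]`

A: Start with the ring of six reacting atoms at the saddle point: N4, C5, O8, C2, C7 and C9. They belong to this step: `C[Si](C)(C)/[CH:9]=[CH:7]\[CH2:2][O:8][C:5](C(F)(F)F)=[NH:4]>>C[Si](C)(C)[C@@H:9]([CH:7]=[CH2:2])[NH:4][C:5](C(F)(F)F)=[O:8]`. In the calculation, that ring is a chair.

B: Read the drawing for me. What is joined to what on each side?

A: On the left, O8 links C5 to the methylene carbon C2, N4 is the imine nitrogen on C5, and C7 and C9 are the two alkene carbons. On the right, N4 is bonded to C9, O8 is the carbonyl oxygen on C5, and C2 is the end of a terminal alkene. The trifluoromethyl group stays on C5, and the silicon atom with its three methyl groups stays on C9.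

B: So which bonds change?

A: N4-C9 forms and O8-C2 breaks. C5-O8 rises to a double bond and N4-C5 drops to a single bond. C2-C7 rises to a double bond and C7-C9 drops to a single bond. The step drawn here, read from left to right, is a [3,3]-sigmatropic rearrangement of an allylic imidate to an amide (the Overman type).

B: Where do the structures come from?

A: The saddle point and the minima on both sides were optimised at B3LYP-D3(BJ)/def2-SVP. Each further level is a single point on those structures.

B: Then three questions are open. How high is the barrier at each level? What is the reaction energy at each? And how far does each barrier stand from the one at the level of the geometry?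

A: Begin with the geometry's own level. What follows is electronic energy at B3LYP-D3(BJ)/def2-SVP in the gas phase wherever nothing else is named, with each barrier counted from the minimum at the reactant end of the path. The step has a 23.6 kcal/mol barrier above the minimum at the reactant end of the path, in electronic energy at B3LYP-D3(BJ)/def2-SVP in the gas phase.

B: And PBE0-D3(BJ)/def2-SVP, on the same structures?

A: That single point gives the step a 26.9 kcal/mol barrier above the minimum at the reactant end of the path, in electronic energy at PBE0-D3(BJ)/def2-SVP//B3LYP-D3(BJ)/def2-SVP in the gas phase.

B: M06-2X/6-31G(d)?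

A: Here the step has a 30.9 kcal/mol barrier above the minimum at the reactant end of the path, in electronic energy at M06-2X/6-31G(d)//B3LYP-D3(BJ)/def2-SVP in the gas phase.

B: And ωB97X-D/6-311+G(d,p)?

A: For this last single point, the step comes out with a 27.7 kcal/mol barrier above the minimum at the reactant end of the path, in electronic energy at ωB97X-D/6-311+G(d,p)//B3LYP-D3(BJ)/def2-SVP in the gas phase.

B: Now the reaction energies, with the levels in the same order.

A: The step from the imidate to the amide has a reaction energy of -27.9 kcal/mol between the minima at the two ends of the path, in electronic energy at B3LYP-D3(BJ)/def2-SVP in the gas phase. The next entry is a reaction energy of -29.9 kcal/mol between the minima at the two ends of the path, in electronic energy at PBE0-D3(BJ)/def2-SVP//B3LYP-D3(BJ)/def2-SVP in the gas phase. Then comes a reaction energy of -24.1 kcal/mol between the minima at the two ends of the path, in electronic energy at M06-2X/6-31G(d)//B3LYP-D3(BJ)/def2-SVP in the gas phase. The last is a reaction energy of -28.9 kcal/mol between the minima at the two ends of the path, in electronic energy at ωB97X-D/6-311+G(d,p)//B3LYP-D3(BJ)/def2-SVP in the gas phase.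

B: That leaves the third question. What separates each barrier from the one at the level of the geometry?

A: Going from B3LYP-D3(BJ)/def2-SVP to PBE0-D3(BJ)/def2-SVP//B3LYP-D3(BJ)/def2-SVP, in electronic energy in the gas phase, raises the barrier, counted from the minimum at the reactant end of the path, by 3.3 kcal/mol.

B: The next level?

A: Going from B3LYP-D3(BJ)/def2-SVP to M06-2X/6-31G(d)//B3LYP-D3(BJ)/def2-SVP, in electronic energy in the gas phase, raises the barrier, counted from the minimum at the reactant end of the path, by 7.3 kcal/mol.

B: And the last one?

A: Going from B3LYP-D3(BJ)/def2-SVP to ωB97X-D/6-311+G(d,p)//B3LYP-D3(BJ)/def2-SVP, in electronic energy in the gas phase, raises the barrier, counted from the minimum at the reactant end of the path, by 4.1 kcal/mol.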